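I read the two chains as drawn: `C/[CH:3]=[CH:1]/[CH2:9][CH2:7]/[CH:5]=[CH:6]/c1ccccc1` for the phenyl member and `CO/[CH:6]=[CH:5]/[CH2:7][CH2:9]/[CH:1]=[CH:3]/C` for the methoxy member. Both have a methyl group on C3, and C3 is double-bonded to C1. C1 is joined to C9, and C9 to C7. C7 is joined to C5, and C5 is double-bonded to C6. C6 carries the group that varies: phenyl in one chain, methoxy in the other. Nothing else differs.

Now the bonds. C3-C6 forms. C9-C7 breaks. C1-C9 rises to a double bond, and so does C7-C5. C3-C1 drops to a single bond, and so does C5-C6. In each product, C3 and C6 are bonded, and each carries a vinyl group: C1 with C9 on one side, C5 with C7 on the other.

I fix the position of the change. The varied group sits directly on C6, an atom that gains a new bond. C9-C7, the bond that breaks, lies further off.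

So I have three questions. What does the swap on C6 do to the barrier? What does it do to the two reacting sigma bonds at the transition state? Does it move the end of the step?

The barrier comes now, and it needs a convention. The level is ωB97M-V/def2-TZVP//B3LYP-D3(BJ)/def2-SVP in the gas phase and the energies are given in electronic energy, unless something else is named; a barrier is counted from the reactant at its lowest located minimum. For this pair, from the phenyl member to the methoxy member the barrier in electronic energy above the reactant at its lowest located minimum at ωB97M-V/def2-TZVP//B3LYP-D3(BJ)/def2-SVP in the gas phase goes up by 3.1 kcal/mol, from 39.2 kcal/mol to 42.3 kcal/mol.

Now the transition states. In each member the reacting atoms form a ring of six atoms, a chair. The group sits on C6. The bond to ask about now is C3-C6. How long is it in each member? C3-C6 at the transition state of the phenyl member, 2.16 Å, is longer than that bond at the transition state of the methoxy member, 2.12 Å.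

Then the breaking bond, set against the forming one inside each member. Here, C9-C7 at the transition state of the phenyl member, 2.25 Å, is longer than C3-C6, 2.16 Å. In the other chain, C9-C7 at the transition state of the methoxy member, 2.25 Å, is longer than C3-C6, 2.12 Å.

I also want to know how far each bond has changed. By bond order is meant the Wiberg bond order in the IAO basis, at B3LYP-D3(BJ)/def2-SVP. Across the pair, the two members are about the same in the C9-C7 distance, the share of its change in bond order that C3-C6 has made and the share of its change in bond order that C9-C7 has made, all at the transition state.

Where on the path does the saddle point stand? The transition state is central in both members.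

Now the end of the step, with both products in view. The reaction energy in electronic energy between the separate, relaxed molecules of the two sides at ωB97M-V/def2-TZVP//B3LYP-D3(BJ)/def2-SVP in the gas phase for the phenyl member, 4.8 kcal/mol, and that for the methoxy member, 4.3 kcal/mol, are about the same.

I close with the two barriers once more, from the method that gave the geometries. The barrier in electronic energy above the reactant at its lowest located minimum at B3LYP-D3(BJ)/def2-SVP in the gas phase for the phenyl member, 33.8 kcal/mol, is lower than that for the methoxy member, 36.2 kcal/mol.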